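Notes to self on the hydrogen shift in `[CH2:3]=[CH:7]/[CH:8]=[CH:2]\[C@@H:4](C)c1ccccn1`. Reading the drawing: C4 carries a methyl group, a pyridyl ring attached through the carbon next to the ring nitrogen, the hydrogen H4, and the chain carbon C2. From C2 the chain runs to C8, then C7, then the terminal methylene C3. As drawn, C2-C8 and C7-C3 are double bonds and C8-C7 is the single bond between them. The geometry about C2-C8 is cis, which puts C4 and C7 on the same side of that double bond.

The product is `[CH3:3]/[CH:7]=[CH:8]\[CH:2]=[C:4](/C)c1ccccn1`. Comparing the two drawings gives the bookkeeping. H4-C4 breaks. H4-C3 forms, which turns the methylene end into a methyl group. C4-C2 rises to a double bond, and C8-C7 rises to a double bond. C2-C8 drops to a single bond, and C7-C3 drops to a single bond. The stereocentre at C4 is gone in the product, and the new diene is joined directly to the pyridyl ring through C4. Full labelled equation for reference: `C[C@@H:4](c1ccccn1)/[CH:2]=[CH:8]\[CH:7]=[CH2:3]>>C/[C:4](c1ccccn1)=[CH:2]\[CH:8]=[CH:7]/[CH3:3]`.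

Convention for everything below: the level is B3LYP-D3(BJ)/def2-SVP in the gas phase and the energies are given in electronic energy, unless something else is named; a barrier is counted from the reactant at its lowest located minimum. The stationary points were optimised only there; the other levels are single points on those structures.

Open questions for myself. How high is the barrier for moving H4 from C4 to C3? By how much does that number differ when the energy is re-evaluated at each of the other three levels?

Shifts come ahead of the absolute values, taking the same-named functional in the other basis, then the two triple-zeta levels. To begin, set against B3LYP-D3(BJ)/def2-SVP, B3LYP/6-31G(d)//B3LYP-D3(BJ)/def2-SVP raises the barrier, counted from the reactant at its lowest located minimum, by 3.4 kcal/mol, both in electronic energy in the gas phase (this shift includes the effect of dropping the dispersion correction). Next, set against B3LYP-D3(BJ)/def2-SVP, M06-2X/def2-TZVP//B3LYP-D3(BJ)/def2-SVP raises the barrier, counted from the reactant at its lowest located minimum, by 3.7 kcal/mol, both in electronic energy in the gas phase. Then, set against B3LYP-D3(BJ)/def2-SVP, ωB97X-D/def2-TZVP//B3LYP-D3(BJ)/def2-SVP raises the barrier, counted from the reactant at its lowest located minimum, by 4.2 kcal/mol, both in electronic energy in the gas phase.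

Now the barriers themselves for this saddle point: with the saddle point and the minima on both sides kept as optimised at B3LYP-D3(BJ)/def2-SVP, the barrier in electronic energy above the reactant at its lowest located minimum in the gas phase comes to 32.8 kcal/mol at B3LYP-D3(BJ)/def2-SVP, 36.2 kcal/mol at B3LYP/6-31G(d), 36.5 kcal/mol at M06-2X/def2-TZVP and 37.0 kcal/mol at ωB97X-D/def2-TZVP.

Reaction energies, same order of levels, kept apart from the barriers. At the geometry's own level the calculation finds a -8.3 kcal/mol reaction energy in electronic energy between the separate, relaxed molecules of the two sides at B3LYP-D3(BJ)/def2-SVP in the gas phase. The first single point yields a -8.7 kcal/mol reaction energy in electronic energy between the separate, relaxed molecules of the two sides at B3LYP/6-31G(d)//B3LYP-D3(BJ)/def2-SVP in the gas phase. Then comes a -5.9 kcal/mol reaction energy in electronic energy between the separate, relaxed molecules of the two sides at M06-2X/def2-TZVP//B3LYP-D3(BJ)/def2-SVP in the gas phase. The remaining entry is a -5.4 kcal/mol reaction energy in electronic energy between the separate, relaxed molecules of the two sides at ωB97X-D/def2-TZVP//B3LYP-D3(BJ)/def2-SVP in the gas phase.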